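What can I read off this step from its structures, and what margin do I keep on a further step of the same class?

Start with the groups on the reacting atoms, in the reaction as drawn: `C[N:9]1[C:1](=O)[CH2:3][C@@H:6]1c1cccc(C#N)c1>>C[N:9]=[C:1]=O.N#Cc1cccc([CH:6]=[CH2:3])c1`. As drawn, from left to right, this step is a [2+2] cycloreversion of a beta-lactam to an alkene and an isocyanate.

Let us go through it patiently. The reactant, `C[N:9]1[C:1](=O)[CH2:3][C@@H:6]1c1cccc(C#N)c1`, is a four-membered cyclic amide. N9 carries a methyl group and is bonded to C6 and to the carbonyl carbon C1. C1 is bonded on its other side to C3, a methylene carbon, and C3 is bonded to C6. C6 carries one hydrogen and an aryl ring, and it is the stereocentre of the reactant as drawn. On that aryl ring the cyano group stands meta to the carbon attached to C6.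

On the product side there are two molecules. One, `C[N:9]=[C:1]=O`, is methyl isocyanate, in which C1 stands between N9 and the oxygen. The other, `[CH2:3]=[CH:6]c1cccc(C#N)c1`, is the alkene, with C6 as the carbon attached to the aryl ring and C3 as the terminal methylene carbon.

C3-C1 breaks and C6-N9 breaks. The product side has no bond between two atoms that were unbonded in the reactant. C3-C6 rises to a double bond, and N9-C1 rises to a double bond.

The energies are electronic, in the gas phase; reaction energies are differences between the separate, relaxed molecules of the two sides; one set of geometries, optimised at B3LYP-D3(BJ)/def2-SVP, serves both levels. This step's reaction energy is 15.3 kcal/mol at M06-2X/def2-TZVP and 18.5 kcal/mol at ωB97M-V/def2-TZVP: the reaction energy shifts by +3.2 kcal/mol. For this class (46 counted steps), the median shift is +2.5 kcal/mol and eight of ten fall between +1.6 kcal/mol and +3.2 kcal/mol; this step is among those counted and lies at the upper end of that span. With a further step of this class in hand, the reaction energy at ωB97M-V/def2-TZVP is estimated as the one at M06-2X/def2-TZVP plus 2.5 kcal/mol, allowing 0.9 kcal/mol, that span's farthest reach from its median; the margin is on the shift between the two levels alone, not on how accurate either level is. This step by the rule: 15.3 kcal/mol plus 2.5 kcal/mol comes to 17.8 kcal/mol; at ωB97M-V/def2-TZVP the calculation gives 18.5 kcal/mol; 0.7 kcal/mol apart, inside the margin.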